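Question: what does this step do to its atoms, and where does it stand among the steps of its class?

On the left of `O=c1o[cH:1][c:7](C(F)(F)F)[cH:4][cH:3]1.FC(F)[C:2]#[CH:9]>>O=C1O[C@H:1]2[C:7](C(F)(F)F)=[CH:4][C@@H:3]1[C:2](C(F)F)=[CH:9]2`, a trifluoromethyl group sits on C7, next to the reacting atom C1, and a difluoromethyl group sits on the reacting atom C2. As drawn, from left to right, this step is a Diels-Alder reaction of a 2-pyrone with an alkyne.

The pyrone is a six-membered ring of five carbons and one oxygen, with a carbonyl group on a carbon beside that oxygen. Within it, C1 stands beside the ring oxygen and carries a hydrogen, C3 stands beside the carbonyl carbon and carries a hydrogen, and C4, with its own hydrogen, lies between C3 and C7. The alkyne is terminal: C9 carries a hydrogen and is joined to C2 by the triple bond. The right side holds one molecule, a bridged bicyclic lactone with every atom of both partners.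

Two bonds form. C3-C2 joins the carbon beside the carbonyl group to the alkyne carbon with the difluoromethyl group, and C1-C9 joins the carbon beside the ring oxygen to the alkyne carbon with the hydrogen. No bond breaks. C7-C1 and C3-C4 each drop to a single bond, C4-C7 rises to a double bond, and C2-C9, triple on the left, is drawn double on the right. C1 and C3 are the bridgeheads of the product, each with its hydrogen, and three bridges link them: the ring oxygen with the carbonyl carbon, C7 with C4, and C9 with C2.

By reaction energy is meant the difference between the separate, relaxed molecules of the two sides; the geometries come from B3LYP-D3(BJ)/def2-SVP and stay the same at both levels; electronic energies in the gas phase are used throughout. At M06-2X/def2-TZVP this step's reaction energy is -40.2 kcal/mol; at ωB97M-V/def2-TZVP it is -44.9 kcal/mol: a shift of -4.7 kcal/mol. In this class, with 389 steps counted, the median shift is -4.9 kcal/mol and eight of ten fall between -5.9 kcal/mol and -4.3 kcal/mol; this step is among those counted and lies inside that span. For a further step in this class, the reaction energy at ωB97M-V/def2-TZVP is estimated as the one at M06-2X/def2-TZVP less 4.9 kcal/mol, usually to within 1.0 kcal/mol (how far the span above reaches from its median); the margin tells how well the one level can stand in for the other in this class, not how accurate either is. Applied to this step, the rule turns -40.2 kcal/mol into -45.1 kcal/mol (less 4.9 kcal/mol); at ωB97M-V/def2-TZVP the calculation gives -44.9 kcal/mol; the difference, 0.2 kcal/mol, is inside the margin.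

How often such an estimate holds was counted on some computed cases of the class; for further cases it may hold less often.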